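What barrier does this step have, where does it stand among steps of its class, and what allowance does that leave for a next step? Read off the drawing `[BH3-:4][NH3+:8].C1CC([N:9]=[CH2:6])C1>>[BH2:4][NH2:8].C1CC([NH:9][CH3:6])C1`, B4 carries three hydrogens, H4 among them, and a negative formal charge; it is bonded to N8, which carries three hydrogens, H8 among them, and a positive formal charge. In the imine, C6 is a methylene end doubly bonded to N9, and N9 bears a cyclobutyl group. As drawn, from left to right, this step is a transfer of two hydrogens from an amine borane to an imine. H8-N8 and B4-H4 break, while H8-N9 and H4-C6 form. C6-N9 drops to a single bond. N9 now bears the former H8, and C6 is a methyl group; B4 and N8 each keep two hydrogens and no formal charge. The geometries come from B3LYP-D3(BJ)/def2-SVP; the barriers, electronic energies in the gas phase, count from the separated molecules. This step's barrier reads 4.6 kcal/mol at B3LYP-D3(BJ)/def2-SVP and 12.6 kcal/mol at ωB97M-V/def2-TZVP, a move by +8.0 kcal/mol. Over 73 steps of the class, computed alike, that change has a median of +7.3 kcal/mol; its middle eight tenths run from +6.9 kcal/mol to +8.7 kcal/mol: this step lies inside that span. The barrier at ωB97M-V/def2-TZVP of a next step computed alike is estimated by its barrier at B3LYP-D3(BJ)/def2-SVP with the class's median added, give or take 1.4 kcal/mol: it held in eight of ten or more of these steps. This step's own barriers, 4.6 kcal/mol at B3LYP-D3(BJ)/def2-SVP and 12.6 kcal/mol at ωB97M-V/def2-TZVP, differ by 8.0 kcal/mol; the sum with the median, 11.9 kcal/mol, is 0.7 kcal/mol off, within the allowance. None of the 73 steps counted is this step.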